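`[CH2:3]=[NH+:9][CH2-:4].C/[CH:7]=[CH:8]/C1OCCO1`

Two bonds have to be made in this case, C3-C7 and C4-C8, and you can find both in the reaction as drawn: `[CH2:3]=[NH+:9][CH2-:4].C/[CH:7]=[CH:8]/C1OCCO1>>C[C@@H:7]1[CH2:3][NH:9][CH2:4][C@H:8]1C1OCCO1`. As drawn, from left to right, this step is a 1,3-dipolar cycloaddition of an azomethine ylide to an alkene. As drawn, no bond breaks. C3-N9 drops to a single bond, and C7-C8 drops to a single bond.

Let me walk you through the atoms. In the left-hand molecule you have three heavy atoms in a row: C3, N9 and C4. C3 is joined to N9 by a double bond, N9 carries the positive charge and one hydrogen, and C4 carries the negative charge. In the other molecule, C7 and C8 are the two carbons of the double bond. C7 bears a methyl group. C8 bears a ring of five atoms with two oxygens in it, and the drawing leaves that ring untouched.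

Now trace the product with your finger. Go from C3 to N9, on to C4, across to C8, over to C7 and home to C3. You have gone round a new ring of five atoms with nitrogen in it, and N9 now carries a hydrogen and no charge. The methyl group stays on C7, and the ring with the two oxygens stays on C8. Both C7 and C8 are stereocentres in the product as drawn. The transition state on this path is the exo one, with methyl as the reference group, and the reacting atoms form a ring of five atoms there.

You need two conventions for what comes next. The level is B3LYP-D3(BJ)/def2-SVP in the gas phase, the energies are given in electronic energy and a barrier is counted from the complex of the two partners, unless something else is named. Bond orders are Wiberg bond orders in the IAO basis.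

So where does the transition state lie? The transition state is reached at 39% of the stretch of the path in which the bonds change. Turn to C3-C7 and C4-C8 at that point: at 39% of the stretch of the path in which the bonds change, the electronic energy at B3LYP-D3(BJ)/def2-SVP in the gas phase is 4.2 kcal/mol above the complex of the two partners, with C3-C7 at 2.51 Å (bond order 0.23), C4-C8 at 2.55 Å (0.20).

How high is that barrier? The calculation gives a barrier of 4.2 kcal/mol at B3LYP-D3(BJ)/def2-SVP in the gas phase, in electronic energy, above the complex of the two partners. Beside it stands a barrier of 4.7 kcal/mol at ωB97M-V/def2-TZVP//B3LYP-D3(BJ)/def2-SVP in the gas phase, in electronic energy, above the complex of the two partners.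

And how far have the two new bonds come at the transition state? The two forming bonds have made 22% of their change in bond order at the transition state, on average: by that measure (under 40% early, over 60% late) it is early; where it lies on the way, in per cent of the stretch, is another measure. Along the path the bonds change in one stage.

Stay with C3-C7 and C4-C8 on the other side of the barrier: at 98% of the stretch of the path in which the bonds change, the electronic energy at B3LYP-D3(BJ)/def2-SVP in the gas phase is 46.5 kcal/mol below the complex of the two partners, with C3-C7 at 1.67 Å (bond order 0.93), C4-C8 at 1.75 Å (0.90). At 98% of that stretch the path is not yet at its end: the energy there lies 13.2 kcal/mol above the minimum at the product end of the path. The step comes out with a -59.7 kcal/mol reaction energy at B3LYP-D3(BJ)/def2-SVP in the gas phase, in electronic energy, between the minima at the two ends of the path. For steps of this kind the more reliable ωB97M-V/def2-TZVP puts the reaction energy about 9 kcal/mol lower than B3LYP-D3(BJ)/def2-SVP does, which would make it about -69 kcal/mol for this step.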